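`C[C@@H]1[N:5]([CH2:1]C#N)[CH2:8]1`

Let us list the bonds. C1-H1 breaks, C8-H8 breaks, and H8-H1 forms, so dihydrogen leaves the molecule. We start from `C[C@@H]1[N:5]([CH2:1]C#N)[CH2:8]1`, a three-membered ring of one nitrogen and two carbons. N5 carries the methylene carbon C1, which in turn carries the cyano group. C8 is the ring carbon without the methyl group. H1 sits on C1 and H8 sits on C8, and both carbons are bonded to N5.

What remains once the two hydrogens are gone? As drawn, `C[C@@H]1[N+:5]([CH-:1]C#N)=[CH:8]1` has a positive formal charge on N5 and a negative one on C1, and C8-N5 rises to a double bond. The second product is `[H][H]`. At the saddle point the reacting atoms form a ring of five atoms: C1, H1, H8, C8 and N5.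

We have one set of structures for all that comes now, the saddle point and the minima on both sides of it. Each further level is a single point on those structures. How high is the climb, and how much does the number move when we change the level? Our convention comes before any number: energies are given in electronic energy at B3LYP-D3(BJ)/def2-SVP in the gas phase, unless something else is named, and a barrier is counted from the minimum at the reactant end of the path.

We begin with the geometry's own level, where the calculation gives a barrier in electronic energy above the minimum at the reactant end of the path at B3LYP-D3(BJ)/def2-SVP in the gas phase that comes to 76.4 kcal/mol. Next we take away the dispersion term, and the calculation gives a barrier in electronic energy above the minimum at the reactant end of the path at B3LYP/def2-SVP//B3LYP-D3(BJ)/def2-SVP in the gas phase that comes to 78.1 kcal/mol. Then we go to the next name on our board and find a barrier in electronic energy above the minimum at the reactant end of the path at M06-2X/def2-TZVP//B3LYP-D3(BJ)/def2-SVP in the gas phase that comes to 87.0 kcal/mol. The fourth level on the board gives a barrier in electronic energy above the minimum at the reactant end of the path at ωB97M-V/def2-TZVP//B3LYP-D3(BJ)/def2-SVP in the gas phase that comes to 87.6 kcal/mol.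

What about the two ends of the path? At the geometry's own level we find a 61.5 kcal/mol reaction energy in electronic energy between the minima at the two ends of the path at B3LYP-D3(BJ)/def2-SVP in the gas phase. The calculation then gives a 61.7 kcal/mol reaction energy in electronic energy between the minima at the two ends of the path at B3LYP/def2-SVP//B3LYP-D3(BJ)/def2-SVP in the gas phase. After that comes a 67.7 kcal/mol reaction energy in electronic energy between the minima at the two ends of the path at M06-2X/def2-TZVP//B3LYP-D3(BJ)/def2-SVP in the gas phase, and then a 71.2 kcal/mol reaction energy in electronic energy between the minima at the two ends of the path at ωB97M-V/def2-TZVP//B3LYP-D3(BJ)/def2-SVP in the gas phase.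

Now we write the shifts of the barrier beside these, in the same order. As for dispersion, at B3LYP-D3(BJ)/def2-SVP, in electronic energy, the D3(BJ) dispersion term lowers the barrier, counted from the minimum at the reactant end of the path, by 1.7 kcal/mol. For the third level, in electronic energy in the gas phase, the change from B3LYP-D3(BJ)/def2-SVP to M06-2X/def2-TZVP//B3LYP-D3(BJ)/def2-SVP raises the barrier, counted from the minimum at the reactant end of the path, by 10.6 kcal/mol. For the fourth, in electronic energy in the gas phase, the change from B3LYP-D3(BJ)/def2-SVP to ωB97M-V/def2-TZVP//B3LYP-D3(BJ)/def2-SVP raises the barrier, counted from the minimum at the reactant end of the path, by 11.1 kcal/mol.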